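The reaction as drawn, with its reacting atoms labelled, is `COC(=O)[C:6]1=[CH:2][C@H:1]2C[C@@](C)(SC)[C@@H:5]1[O:4][C:3]2=O>>COC(=O)[C:6]1=[CH:5][C@](C)(SC)C[CH:1]=[CH:2]1.O=[C:3]=[O:4]`. As drawn, from left to right, this step is a retro-Diels-Alder loss of carbon dioxide from the bicyclic adduct of a 2-pyrone and an alkene. A methyl ester group sits on C6, which is joined by a double bond to C2, and C2 carries one hydrogen. C1 and C5 are the two bridgeheads of the reactant, and each carries one hydrogen. C1 is bonded to C2, to C3 and to a methylene group. C5 is bonded to C6, to O4 and to an unlabelled carbon that bears a methyl group and a methylthio group. This unlabelled carbon is bonded to the methylene group, which completes a six-membered carbocycle. The lactone bridge across that ring consists of C3, a carbonyl carbon, and O4, the ring oxygen. Two bonds of the reactant are cut: C1-C3 breaks and C5-O4 breaks. O4-C3 rises to a double bond, and C3 with its carbonyl oxygen and O4 makes up the carbon dioxide. In the carbocycle, C1-C2 rises to a double bond, C6-C5 rises to a double bond, and C2-C6 drops to a single bond. The product ring is a conjugated diene with the ester group on the inner carbon C6, the methylene group on the diene end C1, and the carbon with the methyl and methylthio groups on the diene end C5. The zero of every barrier is the reactant at its lowest located minimum; the barriers told here are electronic energies, all at B3LYP-D3(BJ)/def2-SVP; no structure was relaxed in a solvent model: each such model acts on the gas-phase geometries as they are. The barrier of this step is 31.0 kcal/mol in the gas phase, 28.6 kcal/mol in a conductor-like polarizable continuum model of acetonitrile, and the shift is -2.4 kcal/mol. Across the 400 steps counted in this class, the median shift of the barrier is -1.8 kcal/mol; eight of ten lie between -2.4 kcal/mol and -0.8 kcal/mol; this step, itself counted, lies at the lower edge of that span. When a further step of the class is taken up, the class's rule gives that step's barrier in the conductor-like model of acetonitrile as the one in the gas phase less 1.8 kcal/mol; the margin that goes with the estimate is 1.0 kcal/mol, the span's greatest distance from the median; the margin is as wide as the shift scatters in the class and says nothing of a model's accuracy; at 1.0 kcal/mol the margin is over half of the median's 1.8 kcal/mol: the rule says which way the barrier shifts rather than how far. This step's barrier by the rule is 31.0 kcal/mol less 1.8 kcal/mol, which is 29.2 kcal/mol; the calculation in the conductor-like model of acetonitrile gives 28.6 kcal/mol; the two lie 0.6 kcal/mol apart, inside the margin; the barrier in the gas phase, left as it is, lies 2.4 kcal/mol from the value computed in the conductor-like model of acetonitrile.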